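`C[CH:3]1C[N:9]=[C:1](N)[O:2]1`

Question: for the shift of H3 from C3 to N9 in `C[CH:3]1C[N:9]=[C:1](N)[O:2]1`, giving `C[C-]1C[NH+]=C(N)O1`, how high is the barrier, how long are the two changing bonds at the saddle point, and where on the path does that saddle point lie?

The forecaster thought at once of the ring that the hydrogen has to cross. C3 and N9 are both bonded to the same methylene carbon, so the reacting atoms C3, that carbon, N9 and H3 make a ring of four. The forecaster reasoned that the two heavy atoms sharing H3 would be forced into a small angle. It reasoned that the hydrogen could not sit on a line between them. Such a geometry was expected to be costly for any hydrogen shift.

The forecaster then turned to the electronic demand. C3 bears a methyl group and the ring oxygen O2, and in the drawn product it carries a formal negative charge. The forecaster judged that neither group would steady that charge, and it thought that the lone pairs of the oxygen would even work against it. N9 was thought to be a good acceptor for a proton. The forecaster argued that taking the proton from a carbon lacking any acidifying group would leave two opposite charges in one molecule, held only by their mutual attraction. The product should therefore lie high above the reactant in energy. From that the forecaster inferred that the saddle point would look like the product. It expected a late transition state, with the bond from carbon to hydrogen largely gone and the bond from nitrogen to hydrogen largely made. For the barrier the forecaster combined the cost of the four-membered transfer with the cost of the unstabilized carbanion, and it expected a value above the usual range of easy proton transfers.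

Now the answer of the calculation, geometry to begin with. In the drawn structures C3-H3 breaks and N9-H3 forms. The calculation starts from C3-H3 measuring 1.10 Å at the reactant end of the path. At the saddle point it gives lengths of 1.26 Å for N9-H3 and 1.68 Å for C3-H3 at the transition state. The new bond ends as N9-H3 measuring 1.01 Å at the product end of the path.

How far each bond has come is a matter of bond orders, and the charges are IAO charges and the bond orders are of Wiberg's kind, in the IAO basis, at B3LYP-D3(BJ)/def2-SVP. By that count, C3-H3 stands at 62% of its change in bond order at the transition state, and N9-H3 stands at 57% of its change in bond order. For the pair, the two forming and breaking bonds have made 59% of their change in bond order on average. As for the sequence, along the path C3-H3 and N9-H3 change together, and the calculation gives a synchronicity of 0.96 at the transition state.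

For the energies, what follows is electronic energy at M06-2X/def2-TZVP on geometries from B3LYP-D3(BJ)/def2-SVP in the gas phase wherever nothing else is named, with each barrier counted from the minimum at the reactant end of the path. The calculation gives an 82.3 kcal/mol barrier in electronic energy above the minimum at the reactant end of the path at M06-2X/def2-TZVP//B3LYP-D3(BJ)/def2-SVP in the gas phase. For the step as a whole it gives a reaction energy of 64.2 kcal/mol in electronic energy between the minima at the two ends of the path at M06-2X/def2-TZVP//B3LYP-D3(BJ)/def2-SVP in the gas phase.

The verdicts go guess by guess. On the forming bond, the blind forecast of 1.28 Å for N9-H3 at the transition state came out 0.02 Å too long, which counts as a hit. On the breaking bond, the forecast of 1.42 Å for C3-H3 came out 0.26 Å too short. On the place of the saddle point, the blind forecast that the transition state would be late does not hold: the saddle point is central. On the height of the climb, the blind forecast of 72.0 kcal/mol for the barrier in electronic energy above the minimum at the reactant end of the path at M06-2X/def2-TZVP//B3LYP-D3(BJ)/def2-SVP in the gas phase came out 10.3 kcal/mol too low.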